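Every bond stays the same on both sides of this step, and we draw start and end alike: `[c:7]1([F:9])[c:2](-[c:5]2[c:6](c3c(c[c:1]2[F:4])c(cc(=O)n3C2CC2)CN)[CH3:8])[cH:10]c(c(N)c1)F`. We read the moving part as C5-C2, the single bond from the bicyclic core to the ring carrying the amino group. The motion is the passage of two linked aromatic rings through one plane. Next to the axis, C6 bears a methyl group, C1 bears a fluorine, C7 bears a fluorine and C10 bears a hydrogen. OrbMol v2 (a neural network potential) gave both energies and geometries. Going through the plane brings C6 past C10 and C1 past C7. A second flat form, C6 beside C7, was left out.

The forecaster began with the methyl on C6, which dominated the ring contacts, and noted that it could not bend away, as the ring-fusion carbon behind it, bearing the nitrogen with its cyclopropyl group, buttressed it towards the moving ring. At the start the forecaster put the rings far from coplanar, reasoning that the weak pull between them could not draw the twist much below perpendicular, while the small fluorines allowed some relaxation. In the flat form at issue the forecaster saw the methyl meeting only H10 and F4 meeting F9, and judged this the cheaper arrangement, as the other form forces methyl against fluorine. The methyl contact was charged a sizeable cost with something added for buttressing, and the fluorine pair a comparable one, with electrostatic repulsion on top of contact strain. Bond-angle splaying and ring bending were allowed to relieve part of this, and the lost twist to win back a little conjugation. The forecaster settled on a barrier that left the axis clearly hindered but not locked at ordinary temperatures.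

Now we go to the calculation and start with the geometry. In the first minimum the angle between the two ring planes is about 60°, at the saddle point 4°, in the second minimum about 60°. For the twist at the start the forecast came to 68°, about 8° too wide. At the saddle point C5-C2 reads 1.50 Å; it is 1.48 Å in the first minimum and 1.48 Å in the second minimum. The angle C5-C2-C7 passes from 122° in the first minimum to 128° at the transition state and to 122° in the second minimum. The dihedral angle C6-C5-C2-C7 is 174° in the transition state. We then check the atoms that pass each other. Where C6 passes C10, the nearest approach is H8···H10 at 1.88 Å. Where C1 passes C7, the nearest approach is F4···F9 at 2.30 Å. Energies come last on our board. Gas-phase electronic energy is meant, counted from the first minimum, save where noted. The turn crosses a saddle point 22.1 kcal/mol above the start in electronic energy and carries a free energy barrier of 23.4 kcal/mol at 298 K (low modes after Grimme). The path began from a single starting conformer. We finish the ledger with the step as a whole. The end minus the start comes to 0.5 kcal/mol in electronic energy, and the two count as level. The free energy of the step at 298 K comes to 0.5 kcal/mol. The potential imitates ωB97M-V/def2-TZVPD. On the barrier in electronic energy the forecaster said 14.0 kcal/mol, which is 8.1 kcal/mol too low.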